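`c1ccc(O[C:8](/[CH:9]=[CH:7]\[CH:2]=[CH2:3])=[CH2:1])cc1>>c1ccc(O[C:8]2=[CH:9][CH:7]=[CH:2][CH2:3][CH2:1]2)cc1`

`CNC(=O)[C:8](/[CH:9]=[CH:7]\[CH:2]=[CH2:3])=[CH2:1]>>CNC(=O)[C:8]1=[CH:9][CH:7]=[CH:2][CH2:3][CH2:1]1`

The two reactions shown share their class: either one, taken from left to right as drawn, is a 6 pi electrocyclic ring closure.

Same six labelled carbons in the phenoxy member and the methylcarbamoyl member, and the same bond changes among them. Left-hand side, in each: an open chain of six carbons with three double bonds, a methylene end at C1 and another at C3. Right-hand side, in each: one six-membered carbon ring with two double bonds. The right-hand side has one bond that the left-hand side lacks: C3-C1 forms, joining the two methylene ends. No pair of atoms ends up unbonded. C8-C1 drops to a single bond, C7-C9 drops to a single bond, and C3-C2 drops to a single bond. C9-C8 rises to a double bond, and C2-C7 rises to a double bond. The one group changed is the one on C8: in the phenoxy member a phenyl ring bound through oxygen, in the methylcarbamoyl member a carbonyl carbon bound to C8, its nitrogen bearing a methyl group and a hydrogen. On both sides that group sits directly on C8, an atom whose bonds change. On the left-hand side C8 carries the double bond to C1; on the right-hand side it is a ring carbon with its double bond to C9. C1, one end of the new bond, is next to C8, and C3, the other end, lies two bonds from C8 in the ring.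

The same structures, those optimised at B3LYP-D3(BJ)/def2-SVP, are used at both levels; only the level changes; the reaction energies stay electronic and in the gas phase; a reaction energy is, for both members, the difference between the reactant and the product, each at its lowest located minimum, left-hand side subtracted from right-hand side; reaction energies are ranked with their signs, the more negative being the lower, and not ranked at 1.0 kcal/mol or less apart.

For the reaction energy at B3LYP/def2-SVP the calculation returns -17.8 kcal/mol for the phenoxy member and -21.5 kcal/mol for the methylcarbamoyl member; the methylcarbamoyl member's reaction energy is the lower of the two, by 3.7 kcal/mol.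

Taken at B3LYP-D3(BJ)/def2-SVP, the reaction energy is -19.0 kcal/mol in the phenoxy member's case and -21.5 kcal/mol in the methylcarbamoyl member's: the methylcarbamoyl member is lower in reaction energy by 2.5 kcal/mol.

Run the methylcarbamoyl member's reaction forwards and the phenoxy member's backwards, on paper: the energy of that exchange is the methylcarbamoyl member's reaction energy less the phenoxy member's.

As the level changes, the phenoxy member's reaction energy shifts by -1.2 kcal/mol, the methylcarbamoyl member's by 0.0 kcal/mol: the difference goes from -3.7 kcal/mol to -2.5 kcal/mol, a change of 1.2 kcal/mol.

In this class, where 146 pairs of 97 reactions are counted, the median shift of a reaction energy is 0.8 kcal/mol in size, the median change of a difference 0.3 kcal/mol; eight in ten differences change by 1.0 kcal/mol or less; 98 pairs can be ranked at B3LYP/def2-SVP, and at B3LYP-D3(BJ)/def2-SVP the ranking is unchanged in 95, reversed in none and lost, as too close, in 3; the pairs counted for the class include this pair.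

In the case of one more pair from this class, the difference at B3LYP-D3(BJ)/def2-SVP can be put equal to the one at B3LYP/def2-SVP, a rule that is off by 1.0 kcal/mol or less eight times out of ten; in 95 of the 98 ranked pairs the lower member stays the same; single reaction energies are shifted at least twice as much, 0.8 kcal/mol against 0.3 kcal/mol in the median; the accuracy of either level is not what these counts test.

For this pair the rule is off by 1.2 kcal/mol, a miss outside the 1.0 kcal/mol that covers eight pairs in ten; the ranking is the same both times: the methylcarbamoyl member lies lower at B3LYP/def2-SVP and at B3LYP-D3(BJ)/def2-SVP.

How often such an estimate holds was counted on some computed cases of the class; for further cases it may hold less often.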